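Start with the drawing, and look at what sits on the reacting atoms: `FC(F)(F)[C:7]([O:5][CH2:2][C:1](C1CCCC1)=[CH2:9])=[NH:6]>>FC(F)(F)[C:7](=[O:5])[NH:6][CH2:9][C:1](C1CCCC1)=[CH2:2]`. C7 carries the trifluoromethyl group and is bonded to O5 and, by a double bond, to N6. O5 is attached to the methylene carbon C2, and C2 is joined to C1. C1 bears the cyclopentyl ring and a double bond to the methylene end C9.

The step drawn here, read from left to right, is a [3,3]-sigmatropic rearrangement of an allylic imidate to an amide (the Overman type).

Which bonds change? N6-C9 forms and O5-C2 breaks. C7-O5 rises to a double bond and C2-C1 gains double-bond character, while N6-C7 and C1-C9 each drop to a single bond. Follow the atoms around and you will see that O5, C7, N6, C9, C1 and C2 make up a ring of six atoms at the transition state, a chair.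

From the structures alone, what should the energies do? The forecaster reasoned that the trifluoromethyl group on C7 should polarize the breaking O5-C2 bond and ease the barrier. It reasoned that an allyl fragment with only alkyl groups would still demand a real climb. The forecaster judged that trading a carbon-nitrogen double bond and a carbon-oxygen single bond for a carbon-oxygen double bond and a carbon-nitrogen single bond should release energy. It expected the alkene to stay equally substituted.

Now to the energies: here the level is ωB97M-V/def2-TZVP//B3LYP-D3(BJ)/def2-SVP in the gas phase, energies are told in electronic energy and a barrier is measured from the reactant at its lowest located minimum, save where something else is named. How high is the barrier? The calculation gives a barrier of 37.7 kcal/mol at ωB97M-V/def2-TZVP//B3LYP-D3(BJ)/def2-SVP in the gas phase, in electronic energy, above the reactant at its lowest located minimum. On the climb, the blind forecast of 26.0 kcal/mol for the barrier in electronic energy above the reactant at its lowest located minimum at ωB97M-V/def2-TZVP//B3LYP-D3(BJ)/def2-SVP in the gas phase came out 11.7 kcal/mol too low.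

From where do you count? The minimum at the reactant end of the path is a starting point of its own. Count from there and you get a barrier of 28.6 kcal/mol at ωB97M-V/def2-TZVP//B3LYP-D3(BJ)/def2-SVP in the gas phase, in electronic energy, above the minimum at the reactant end of the path.

Now keep the structures and change the level. What do you see? One set of structures, the saddle point and the minima on both sides as optimised at B3LYP-D3(BJ)/def2-SVP, gives a barrier in electronic energy above the reactant at its lowest located minimum in the gas phase of 32.9 kcal/mol at B3LYP-D3(BJ)/def2-SVP, 38.7 kcal/mol at M06-2X/6-311+G(d,p), 37.8 kcal/mol at ωB97X-D/def2-TZVP and 37.7 kcal/mol at ωB97M-V/def2-TZVP. Take the shifts one at a time. Set against B3LYP-D3(BJ)/def2-SVP, M06-2X/6-311+G(d,p)//B3LYP-D3(BJ)/def2-SVP raises the barrier, counted from the reactant at its lowest located minimum, by 5.8 kcal/mol; both barriers are in electronic energy in the gas phase. In the same way, set against B3LYP-D3(BJ)/def2-SVP, ωB97X-D/def2-TZVP//B3LYP-D3(BJ)/def2-SVP raises the barrier, counted from the reactant at its lowest located minimum, by 4.9 kcal/mol; both barriers are in electronic energy in the gas phase.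

Last comes the medium, with two continuum models for each of two solvents. For the first solvent, going from the gas phase to a conductor-like polarizable continuum model of toluene at B3LYP-D3(BJ)/def2-SVP, in electronic energy, lowers the barrier, counted from the reactant at its lowest located minimum, by 1.3 kcal/mol. With its other model, going from the gas phase to the SMD (solvation model based on density) continuum model of toluene at B3LYP-D3(BJ)/def2-SVP, in electronic energy, lowers the barrier, counted from the reactant at its lowest located minimum, by 1.7 kcal/mol. For the second solvent, going from the gas phase to a conductor-like polarizable continuum model of acetonitrile at B3LYP-D3(BJ)/def2-SVP, in electronic energy, lowers the barrier, counted from the reactant at its lowest located minimum, by 2.5 kcal/mol. Again with the other model, going from the gas phase to the SMD (solvation model based on density) continuum model of acetonitrile at B3LYP-D3(BJ)/def2-SVP, in electronic energy, lowers the barrier, counted from the reactant at its lowest located minimum, by 3.0 kcal/mol.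

Where does the step lead? The step has a -16.8 kcal/mol reaction energy at ωB97M-V/def2-TZVP//B3LYP-D3(BJ)/def2-SVP in the gas phase, in electronic energy, between the reactant and the product, each at its lowest located minimum. The path shows a -25.2 kcal/mol reaction energy at ωB97M-V/def2-TZVP//B3LYP-D3(BJ)/def2-SVP in the gas phase, in electronic energy, between the minima at the two ends of the path. The path also shows a -26.7 kcal/mol reaction energy at B3LYP-D3(BJ)/def2-SVP in the gas phase, in electronic energy, between the minima at the two ends of the path. The blind forecast of -16.0 kcal/mol for the reaction energy in electronic energy between the reactant and the product, each at its lowest located minimum at ωB97M-V/def2-TZVP//B3LYP-D3(BJ)/def2-SVP in the gas phase came out 0.8 kcal/mol too high, which counts as a hit.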